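The step as drawn is `C(c1c[c:7]c(N(C[CH:6]=[CH2:8])C(=O)CSc2nc(c(c(C3CCCCC3)n2)C#N)O)c(C)c1)CCC>>C(CCC)c1cc(C)c2[c:7]([CH2:8][CH:6]CN2C(=O)CSc2nc(c(C#N)c(n2)O)C2CCCCC2)c1`.

What sits around the reacting atoms? C7 is a carbon of the benzene ring with an open valence and no hydrogen. One neighbour of C7 bears a hydrogen; the other bears the nitrogen. That nitrogen carries an allyl group and an acyl chain, which leads through sulfur to a substituted pyrimidine. On the far side of the nitrogen-bearing carbon, the next ring carbon holds a methyl group. C6 is the inner alkene carbon of the allyl group, bonded to the methylene on nitrogen. C8 is the terminal methylene.

In kind, the step is a closure of a six-membered ring by an aryl radical at an allyl group.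

Which bonds change? The new bond is C8-C7, and no bond breaks. C8-C6, a double bond in the reactant, falls to a single bond. In the product, C6 carries the open valence.

How far apart are C8 and C7 in the transition state? The computed structure shows a C8-C7 separation of 2.33 Å at the saddle, against C8-C7 measuring 1.51 Å at the product end of the path.

And what of the alkene bond? Three lengths describe it: C8-C6 measuring 1.32 Å at the reactant end, C8-C6 measuring 1.34 Å at the saddle point and C8-C6 measuring 1.49 Å in the path's last minimum.

What is the barrier?

Energies and geometries rest on a neural network potential, OrbMol v2. In what follows, the scale is gas-phase free energy (low modes after Grimme, 1 atm and 298 K), from the starting minimum. The ring closure faces a 5.5 kcal/mol barrier. The path was followed from a single starting conformer.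

Where does the step come out in energy? The calculation places it at a reaction energy that comes to -37.4 kcal/mol between the path's two minima. The potential was built to copy ωB97M-V with def2-TZVPD.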